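Two bonds have to be made and one broken in `COCN=[C:2]=[N:7]C.[O:9]=[CH:6][OH:5]>>COC/N=[C:2](/[NH:7]C)[O:9][CH:6]=[O:5]`: N7-H5 and C2-O9 form, and O5-H5 breaks. As drawn, from left to right, this step is an addition of a carboxylic acid to a carbodiimide over a ring of six, giving the O-acylisourea.

What are the two molecules? The carbodiimide `C[N:7]=[C:2]=NCOC` has C2 as its central carbon, doubly bonded to N7 and to a second nitrogen. N7 carries a methyl group, and the second nitrogen carries a methoxymethyl group. The acid `[O:9]=[CH:6][OH:5]` has C6 at its centre: C6 bears one hydrogen, a double bond to O9 and a single bond to O5, and O5 bears H5.

Where does the hydrogen go? H5 passes from O5 to N7.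

What becomes of the bonds next to the new ones? N7-C2 drops to a single bond. O9-C6 drops to a single bond. C6-O5 rises to a double bond.

What stands around C2 in the product? In `C[NH:7]/[C:2](=N/COC)[O:9][CH:6]=[O:5]`, C2 has N7, O9 and the second nitrogen as its neighbours, and O9 links C2 to the formyl carbon C6.

Barriers are told in electronic energy, at B3LYP-D3(BJ)/def2-SVP; a barrier is counted from the separated molecules; the structures are the gas-phase ones throughout, and a solvent model is laid on them in single-point calculations. This step's barrier is 3.8 kcal/mol in a conductor-like polarizable continuum model of acetonitrile and 4.7 kcal/mol in the SMD (solvation model based on density) continuum model of acetonitrile, and the shift is +0.9 kcal/mol. With 69 steps of this class counted, the shift of the barrier has +0.8 kcal/mol as its median and +0.5 kcal/mol to +1.2 kcal/mol as the span of eight in ten; this step is not one of the counted; it lies within that span. Should a further step of the class come up, to get the barrier in the SMD model of acetonitrile, add 0.8 kcal/mol to the one in the conductor-like model of acetonitrile; the margin on that is 0.4 kcal/mol, the span's greatest distance from the median; the margin is on the shift alone, not on how true either model is. Carried out on this step, the rule gives 3.8 kcal/mol plus 0.8 kcal/mol, that is 4.6 kcal/mol; the barrier computed in the SMD model of acetonitrile is 4.7 kcal/mol, and that leaves 0.1 kcal/mol, inside the margin; with nothing added the gap would be 0.9 kcal/mol. For steps of this kind the more reliable ωB97M-V/def2-TZVP puts the gas-phase barrier about 6 kcal/mol higher than B3LYP-D3(BJ)/def2-SVP does.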